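The forecaster had before it the two drawn structures, the list of bonds that change, and the level and medium of the calculation. It had no energy, no distance and no bond order from the calculation itself. The reactant `C[C:5]1=[N:8][O:4][C:1](N)([CH3:6])C1` is a five-membered ring in which C1 carries an amino group, the methyl carbon C6 and the ring oxygen O4, while C5 is doubly bonded to N8 and bears a methyl group of its own. In the product `C[C:5]1([CH3:6])C[C:1](=[NH2+])[O:4][N-:8]1` the methyl carbon C6 stands on C5. C1-C6 breaks and C6-C5 forms. C1 and C5 are not bonded to each other, so the methyl group has to cross the ring between two carbons that share only the ring methylene on one side and the oxygen-nitrogen link on the other. The product as drawn carries a formal positive charge on the exocyclic nitrogen at C1 and a formal negative charge on N8.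

The forecaster reasoned that a shift between two unbonded carbons would get no help from a neighbouring bond. It expected the migrating methyl carbon to bridge both centres at the saddle point, and it thought that such an arrangement would be costly. The forecaster argued further that the charge-separated product should lie high in energy with no solvent around it. On that ground the barrier was expected to be very high. The forecaster inferred that the transition state would come late on such a climb, and it pictured the breaking bond as already long and the forming bond as fairly advanced. The methyl carbon was expected to stand closer to C5 than to C1.

Geometry comes before energy. According to the calculation, the path runs in one stage. At the saddle point the calculation gives C6-C5 at 2.15 Å and C1-C6 at 2.41 Å at the transition state. For reference, the calculation puts C1-C6 at 1.53 Å at the reactant end of the path, and it puts C6-C5 at 1.55 Å at the product end of the path. The electronic side of the shift needs a convention: by bond order is meant the Wiberg bond order in the IAO basis, by charge the IAO charge. In the calculation, C6-C5 has covered 46% of the way to its product bond order at the transition state, and C1-C6 has covered 73% of the way to its product bond order. The migrating carbon itself appears as C6 with a charge of -0.40 e at the reactant end of the path and as C6 with a charge of -0.56 e at the transition state. The two ring bonds that adjust around the shift show a bond order of 1.23 for C1-O4, which is drawn single on both sides and changes only in its computed order, and a bond order of 1.45 for C5-N8, which goes from double to single. Outside the ring, the bond from C1 to the amino nitrogen goes from single in the reactant to double in the product as drawn.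

The question of height follows, and here too a convention is needed: energies are given in electronic energy at B3LYP-D3(BJ)/def2-SVP in the gas phase, unless something else is named, and a barrier is counted from the minimum at the reactant end of the path. For the climb the calculation gives a barrier of 71.8 kcal/mol in electronic energy above the minimum at the reactant end of the path at B3LYP-D3(BJ)/def2-SVP in the gas phase. The step ends, by the calculation, with a reaction energy of 41.5 kcal/mol in electronic energy between the minima at the two ends of the path at B3LYP-D3(BJ)/def2-SVP in the gas phase. With the two other functionals applied to it, the same saddle point gives a barrier in electronic energy above the minimum at the reactant end of the path in the gas phase of 77.3 kcal/mol at M06-2X/def2-TZVP, 76.6 kcal/mol at ωB97M-V/def2-TZVP and 71.8 kcal/mol at B3LYP-D3(BJ)/def2-SVP.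

The guesses can now be taken one at a time. On the forming bond, the blind forecast of 2.10 Å for C6-C5 at the transition state came out 0.05 Å too short, which counts as a hit. On the breaking bond, the forecast of 2.40 Å for C1-C6 came out 0.01 Å too short, which counts as a hit. On the place of the saddle point along the path, the blind forecast that the transition state would be late does not hold: this is a central transition state. On the height of the climb, the blind forecast of 60.0 kcal/mol for the barrier in electronic energy above the minimum at the reactant end of the path at B3LYP-D3(BJ)/def2-SVP in the gas phase came out 11.8 kcal/mol too low.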